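The reaction as drawn is `O=c1o[cH:6][cH:1][cH:7][cH:8]1.O=[N+]([O-])c1ccc([C:2]#[CH:5])cc1>>O=C1O[C@@H:6]2[CH:1]=[CH:7][C@H:8]1[CH:5]=[C:2]2c1ccc([N+](=O)[O-])cc1`. As drawn, from left to right, this step is a Diels-Alder reaction of a 2-pyrone with an alkyne.

What sits on the four ring carbons of the pyrone, `O=c1o[cH:6][cH:1][cH:7][cH:8]1`? C6 is bonded to the ring oxygen, and that oxygen is bonded in turn to the carbonyl carbon of the ester group. C8 is bonded to that carbonyl carbon directly. Each of C6, C1, C7 and C8 carries one hydrogen. C6 and C8 stand at the ends of this chain of four carbons, with C1 and C7 between them.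

What sits on the alkyne, `O=[N+]([O-])c1ccc([C:2]#[CH:5])cc1`? C2 carries a phenyl ring with a nitro group para to the triple bond. C5 is the end of the triple bond and carries one hydrogen.

Which atoms of the two molecules become bonded? C8-C5 forms, joining the ring carbon next to the carbonyl carbon to the hydrogen-bearing end of the alkyne. C6-C2 forms, joining the ring carbon next to the ring oxygen to the alkyne carbon with the aryl ring. C1 and C7 gain no bond to the alkyne.

What becomes of the bonds already present? C1-C6 drops to a single bond, and so does C8-C7. C7-C1 rises to a double bond. C5-C2 goes from a triple bond to a double bond.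

What is new in the product, `O=C1O[C@@H:6]2[CH:1]=[CH:7][C@H:8]1[CH:5]=[C:2]2c1ccc([N+](=O)[O-])cc1`? It holds a new six-membered carbon ring, bridged across C6 and C8 by the ester group. C6 and C8 are now bridgeheads, each with one hydrogen, and C2, now an alkene carbon, bears the aryl ring.

On geometries from B3LYP-D3(BJ)/def2-SVP throughout: electronic energies in the gas phase, with barriers from the separated molecules. At M06-2X/def2-TZVP this step's barrier is 23.6 kcal/mol, at ωB97M-V/def2-TZVP 23.4 kcal/mol: a move by -0.2 kcal/mol. Of its class 163 steps are computed alike: for them that move has a median of -0.5 kcal/mol, and eight of ten lie between -1.0 kcal/mol and -0.1 kcal/mol: this step lies inside that span. Between M06-2X/def2-TZVP and ωB97M-V/def2-TZVP the class's median move is small, -0.5 kcal/mol: on a next step of this class computed alike it is the allowance that counts: 0.5 kcal/mol around the barrier at M06-2X/def2-TZVP with the median added, as in eight of ten or more of these steps. This step's own sum, 23.1 kcal/mol, misses its barrier at ωB97M-V/def2-TZVP by 0.3 kcal/mol: within the allowance; with nothing added the two barriers lie 0.2 kcal/mol apart; this step is one of the 163 steps counted.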